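`C[C@@H:8]1[CH:1]=[C:4](OC(F)(F)F)[CH2:6][S:2]1(=O)=O`

On the board we have a methyl group on C8, right next to the sulfur S2, a trifluoromethoxy group on C4, and a plain methylene C6 on the other side of S2: `C[C@@H:8]1[CH:1]=[C:4](OC(F)(F)F)[CH2:6][S:2]1(=O)=O>>C/[CH:8]=[CH:1]\[C:4](OC(F)(F)F)=[CH2:6].O=[S:2]=O`. Let us read the left side slowly. It is a five-membered ring, S2 carries its two oxygens, and the only carbon-carbon double bond as drawn joins C1 and C4. On the right we see an open chain and a free molecule of sulfur dioxide.

As drawn, from left to right, this step is a cheletropic loss of sulfur dioxide from a 3-sulfolene to a diene.

So we can walk through the changes from the drawing alone. C8-S2 and C6-S2 break. C8-C1 rises to a double bond, C4-C6 rises to a double bond, and C1-C4 drops to a single bond.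

What should that cost? The forecaster reasoned that the two bonds to S2 would break at once. The price of breaking both should then fix the height of the climb. The forecaster expected the methyl group on C8 to ease the climb slightly by stabilising the developing alkene. It judged that the trifluoromethoxy group on C4 would leave the concerted course untouched.

And where should the step end? The forecaster reasoned that releasing a very stable small molecule should favour the loss. It argued that the bond count would limit the gain, with two carbon-sulfur bonds traded for one further carbon-carbon pi bond and firmer sulfur-oxygen bonds. The trifluoromethoxy group was thought to offer little help to the diene. The step should then end slightly downhill.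

Now we need real energies, and with them a convention. Energies are given in electronic energy at ωB97M-V/def2-TZVP//B3LYP-D3(BJ)/def2-SVP in the gas phase, unless something else is named, and a barrier is counted from the reactant at its lowest located minimum.

For the loss of sulfur dioxide we have a barrier of 37.5 kcal/mol in electronic energy above the reactant at its lowest located minimum at ωB97M-V/def2-TZVP//B3LYP-D3(BJ)/def2-SVP in the gas phase. The blind forecast of 35.0 kcal/mol for the barrier in electronic energy above the reactant at its lowest located minimum at ωB97M-V/def2-TZVP//B3LYP-D3(BJ)/def2-SVP in the gas phase came out 2.5 kcal/mol too low.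

The path also has a starting point of its own, the minimum at its reactant end. Here we find a barrier of 36.7 kcal/mol in electronic energy above the minimum at the reactant end of the path at ωB97M-V/def2-TZVP//B3LYP-D3(BJ)/def2-SVP in the gas phase.

Let us keep the structures fixed and change the method applied to them. On the geometries optimised at B3LYP-D3(BJ)/def2-SVP, the saddle point's and those of the minima on both sides, the barrier in electronic energy above the reactant at its lowest located minimum in the gas phase comes to 22.4 kcal/mol at B3LYP-D3(BJ)/def2-SVP, 32.0 kcal/mol at M06-2X/6-311+G(d,p), 33.7 kcal/mol at M06-2X/6-31G(d), 37.4 kcal/mol at ωB97X-D/def2-TZVP and 37.5 kcal/mol at ωB97M-V/def2-TZVP.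

We can also take the shifts one by one: set against B3LYP-D3(BJ)/def2-SVP, M06-2X/6-311+G(d,p)//B3LYP-D3(BJ)/def2-SVP raises the barrier, counted from the reactant at its lowest located minimum, by 9.5 kcal/mol, both in electronic energy in the gas phase. Then set against B3LYP-D3(BJ)/def2-SVP, M06-2X/6-31G(d)//B3LYP-D3(BJ)/def2-SVP raises the barrier, counted from the reactant at its lowest located minimum, by 11.2 kcal/mol, both in electronic energy in the gas phase. And set against B3LYP-D3(BJ)/def2-SVP, ωB97X-D/def2-TZVP//B3LYP-D3(BJ)/def2-SVP raises the barrier, counted from the reactant at its lowest located minimum, by 14.9 kcal/mol, both in electronic energy in the gas phase.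

Where does the step lead? The calculation assigns it a reaction energy in electronic energy between the separate, relaxed molecules of the two sides at ωB97M-V/def2-TZVP//B3LYP-D3(BJ)/def2-SVP in the gas phase that comes to 17.6 kcal/mol. The blind forecast of -5.0 kcal/mol for the reaction energy in electronic energy between the separate, relaxed molecules of the two sides at ωB97M-V/def2-TZVP//B3LYP-D3(BJ)/def2-SVP in the gas phase came out 22.6 kcal/mol too low.

The path itself carries a reaction energy in electronic energy between the minima at the two ends of the path at B3LYP-D3(BJ)/def2-SVP in the gas phase that comes to -0.8 kcal/mol. Beside it we write a reaction energy in electronic energy between the minima at the two ends of the path at ωB97M-V/def2-TZVP//B3LYP-D3(BJ)/def2-SVP in the gas phase that comes to 12.4 kcal/mol.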